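Take the bonds to be made in `C/[N+:6]([CH2-:7])=[CH:5]/[C:1](C)=[O:8].COC(=O)O[CH:4]=[CH2:10]>>COC(=O)O[C@@H:4]1[CH2:7][N:6](C)[C@H:5]([C:1](C)=[O:8])[CH2:10]1`: C5-C10 and C7-C4. The step drawn here, read from left to right, is a 1,3-dipolar cycloaddition of an azomethine ylide to an alkene. Who carries what on the left? N6 bears a methyl group and the formal positive charge, and it stands between C5 and C7; C7 carries the formal negative charge. C5 holds C1, and C1 bears a methyl group and the carbonyl oxygen O8. On the other molecule, C4 bears the methoxycarbonyloxy group and C10 is the methylene end. The drawing marks no bond as broken outright, yet C10-C4 drops to a single bond, and so does C5-N6. What joins what on the right of the arrow? C7 is bonded to C4 and to N6; C5 is bonded to C10, N6 and C1; C4 is bonded to C10 and to the oxygen of the methoxycarbonyloxy group. Counted round, the product as drawn holds a five-membered ring with one nitrogen in it. The carbonyl group C1-O8 is drawn on both sides. The transition state in the calculation is exo, the reference group being the methoxycarbonyloxy group, and s-cis at the carbonyl group on C5.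

First the terms of the count: energies are given in electronic energy at B3LYP-D3(BJ)/def2-SVP in the gas phase and a barrier is counted from the complex of the two partners, unless something else is named. For the bonds, charges are IAO charges and bond orders are Wiberg bond orders in the IAO basis. How far apart do C5 and C10 stand, and C7 and C4, at the opening of the stretch, and what energy goes with those distances? In the calculation, once 2% of the stretch of the path in which the bonds change lies behind, the electronic energy at B3LYP-D3(BJ)/def2-SVP in the gas phase has come to 8.0 kcal/mol above the complex of the two partners; C5-C10 measures 2.87 Å (bond order 0.05), C7-C4 measures 2.79 Å (0.06). Where on that stretch does the saddle point lie? The transition state lies at 43% of the stretch of the path in which the bonds change. And how high does that saddle point stand? It carries a barrier of 14.3 kcal/mol above the complex of the two partners, in electronic energy at B3LYP-D3(BJ)/def2-SVP in the gas phase. Beside it stands a barrier of 14.9 kcal/mol above the complex of the two partners, in electronic energy at ωB97M-V/def2-TZVP//B3LYP-D3(BJ)/def2-SVP in the gas phase. How far have the two forming bonds got at that saddle point? At the transition state the two forming bonds stand, on average, at 32% of their change in bond order; under 40% counts as early and over 60% as late, so it is early; the per cent of the stretch measures something else, the place on the way. Along the path the bonds change in one stage. And what of C5-C10 and C7-C4 at the next point worth checking? Once 49% of the stretch of the path in which the bonds change lies behind, the electronic energy at B3LYP-D3(BJ)/def2-SVP in the gas phase has come to 13.8 kcal/mol above the complex of the two partners; C5-C10 measures 2.38 Å (bond order 0.34), C7-C4 measures 2.14 Å (0.45). The path goes on beyond the point at 49% of that stretch: the energy there is still 48.3 kcal/mol above the minimum at the product end of the path. The calculation gives the step a reaction energy of -34.5 kcal/mol between the minima at the two ends of the path, in electronic energy at B3LYP-D3(BJ)/def2-SVP in the gas phase. With the geometries unchanged, a better level, ωB97M-V/def2-TZVP, gives this step a reaction energy of -44.4 kcal/mol.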